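Reading the groups around the reacting atoms off the drawing: `CS[C:5](=[S:6])[O:2][CH2:1][CH2:7]C(C)(C)C>>CS[C:5]([SH:6])=[O:2].CC(C)(C)[CH:7]=[CH2:1]`. The step drawn here, read from left to right, is a Chugaev elimination.

On the left stands one molecule, an open chain with no ring in it. C5 is the carbon of the thiocarbonyl end: it has a double bond to S6, a single bond to O2 and a single bond to the sulfur of a methylsulfanyl group. That sulfur and its methyl carry no label and stay as drawn on both sides. O2 links C5 to the chain through C1, a methylene carbon with two hydrogens. Next along the chain is C7, also a methylene carbon, and it bears a tert-butyl group. One of its two hydrogens is named H7; the other stays on C7. The tert-butyl group carries no label either, and no bond in it changes.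

Now the count on the named atoms. One bond forms: H7-S6. Two bonds break: H7-C7 and C1-O2. Three others change order: C7-C1 rises to a double bond, O2-C5 rises to a double bond, and C5-S6 drops to a single bond. At the saddle point the reacting atoms H7, S6, C5, O2, C1 and C7 form a ring of six atoms.

The right side holds two molecules. New in the sulfur-bearing one are the carbonyl group at C5 and the former H7 on S6, with the methylsulfanyl group still on C5. New in the other is the alkene, with the tert-butyl group and one hydrogen on C7 and a methylene end at C1.

Counted from the reactant at its lowest located minimum; in this class one molecule passes through the saddle point; all at B3LYP-D3(BJ)/def2-SVP in the gas phase, the geometries and harmonic frequencies too. Vibrations keep half a quantum each even at absolute zero: the zero-point energy; its change on the way to the saddle point goes into the barrier. The barrier goes from 39.9 kcal/mol in electronic energy to 34.9 kcal/mol with zero-point energy: by -5.0 kcal/mol. Over 109 counted reactions of the class: a median of -4.5 kcal/mol, -5.2 kcal/mol to -3.6 kcal/mol for four in five. Taking 4.5 kcal/mol off the electronic barrier of each of these reactions gave the one with zero-point energy to within 0.9 kcal/mol in at least four cases in five: the margin to keep. Here: 35.4 kcal/mol with the median correction, 34.9 kcal/mol by the calculation: 0.5 kcal/mol apart, inside the margin.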